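Start with the two molecules as drawn. The nitrone `C=CC[N+:4](=[CH2:7])[O-:3]` carries an allyl group on N4, a formally negative O3 and an unsubstituted methylene end at C7. The alkene `C[C:8](C(F)(F)F)=[CH2:6]` has a plain methylene end at C6, while C8 bears a methyl group and a trifluoromethyl group.

What must happen to reach `C=CC[N:4]1[CH2:7][C@:8](C)(C(F)(F)F)[CH2:6][O:3]1`? C7-C8 forms and O3-C6 forms, and the product holds a ring of five atoms: O3, N4, C7, C8 and C6. C7-N4 drops to a single bond, and C8-C6 drops to a single bond. C8 ends up with four carbon neighbours.

How high would one expect the climb to be? The forecaster reasoned that the trifluoromethyl group pulls electron density out of the alkene and should make the addition somewhat easier than with a simple alkene. It reasoned that bonding to a carbon already carrying two groups would cost something in return. Additions of this kind were thought to be easy by nature, and building a quaternary centre was expected to push the barrier up again.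

And the energy released? The forecaster argued that trading two pi bonds for two sigma bonds should release much energy. It thought that the new ring should be nearly relaxed, and it expected the quaternary centre to take a small part of the gain back.

Before any value, the convention: barriers are counted from the separated molecules; unless something else is named they are given in electronic energy, in the gas phase, at ωB97M-V/def2-TZVP//B3LYP-D3(BJ)/def2-SVP. For this saddle point, with its endo shape, the calculation gives a barrier in electronic energy above the separated molecules at ωB97M-V/def2-TZVP//B3LYP-D3(BJ)/def2-SVP in the gas phase that comes to 12.9 kcal/mol. Endo and exo go by the alkene's methyl group here, and not by its trifluoromethyl group. On the height of the climb, the blind forecast of 15.0 kcal/mol for the barrier in electronic energy above the separated molecules at ωB97M-V/def2-TZVP//B3LYP-D3(BJ)/def2-SVP in the gas phase came out 2.1 kcal/mol too high.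

The product side comes next, with a reaction energy of -34.8 kcal/mol in electronic energy between the separate, relaxed molecules of the two sides at ωB97M-V/def2-TZVP//B3LYP-D3(BJ)/def2-SVP in the gas phase. The blind forecast of -31.0 kcal/mol for the reaction energy in electronic energy between the separate, relaxed molecules of the two sides at ωB97M-V/def2-TZVP//B3LYP-D3(BJ)/def2-SVP in the gas phase came out 3.8 kcal/mol too high.

From where else can the same saddle point be counted? The two partners form a complex ahead of the climb, and starting there one finds a barrier in electronic energy above the complex of the two partners at ωB97M-V/def2-TZVP//B3LYP-D3(BJ)/def2-SVP in the gas phase that comes to 18.6 kcal/mol.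

What do other levels make of the same geometries? Side by side, with the saddle point and the minima on both sides kept as optimised at B3LYP-D3(BJ)/def2-SVP, the barrier in electronic energy above the separated molecules in the gas phase comes to 7.0 kcal/mol at B3LYP-D3(BJ)/def2-SVP, 15.5 kcal/mol at B3LYP/6-31G(d), 11.2 kcal/mol at M06-2X/6-311+G(d,p), 12.7 kcal/mol at ωB97X-D/6-311+G(d,p) and 12.9 kcal/mol at ωB97M-V/def2-TZVP.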